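Two bonds have to be made in `COC(=O)[C:5](C)=[N+:4]=[N-:7].COCC[C:9]#[CH:3]>>COCC[C:9]1=[CH:3][N:7]=[N:4][C@:5]1(C)C(=O)OC`: C5-C9 and N7-C3. As drawn, from left to right, this step is a 1,3-dipolar cycloaddition of a diazo compound to an alkyne.

On the left stands a chain of three atoms, C5, N4 and N7. C5 carries a methyl group and a methyl ester group and is drawn double to N4, which bears the formal positive charge; N7, at the open end of the chain, bears the formal negative charge. The other partner holds the triple bond C9-C3. C3 is the terminal carbon and keeps its hydrogen; C9 carries a two-carbon chain that ends in a methoxy group.

Read across the arrow, the two ends of the chain meet the two ends of the triple bond: C5 is joined to C9, N7 is joined to C3, and a ring of five atoms closes, made of C5, N4, N7, C3 and C9. C5-N4 drops to a single bond. C9-C3, triple on the left, stands double in the ring. Both formal charges are gone on the right. C5 now has four single bonds, to N4, to C9, to the methyl group and to the ester group, and it is drawn as a stereocentre.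

Now the path, from the reactant end onward. The setting, unless another is named: electronic energy, B3LYP-D3(BJ)/def2-SVP, the gas phase, with a barrier measured from the complex of the two partners. The bond orders are of Wiberg's kind, in the IAO basis. The atoms to watch are C5 and C9, and N7 and C3. How far apart do these pairs stand near the start of the stretch in which the bonds change? Once 3% of the stretch of the path in which the bonds change lies behind, the electronic energy at B3LYP-D3(BJ)/def2-SVP in the gas phase has come to 14.2 kcal/mol above the complex of the two partners; C5-C9 measures 2.63 Å (bond order 0.06), N7-C3 measures 2.49 Å (0.07).

A transition state separates the complex from the ring. Where does it lie? The transition state comes at 34% of the stretch of the path in which the bonds change. Judged by how far the bond changes have come at the transition state, 28% on average (under 40% early, over 60% late), the transition state is early; the per cent of the stretch says where it lies on the way, which is another measure. The path has a single stage. At the transition state the reacting atoms form a ring of five atoms, and the carbonyl group on C5 is s-trans: its oxygen lies on the side of its bond to C5 away from the double bond C5-N4.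

How high does that saddle point stand above the complex of the two partners? The calculation finds a barrier that comes to 22.7 kcal/mol in electronic energy above the complex of the two partners at B3LYP-D3(BJ)/def2-SVP in the gas phase. Beside it stands a barrier that comes to 24.8 kcal/mol in electronic energy above the complex of the two partners at ωB97M-V/def2-TZVP//B3LYP-D3(BJ)/def2-SVP in the gas phase.

Now the two new bonds, C5-C9 and N7-C3. What lengths and bond orders do they have near the close of the stretch? Once 97% of the stretch of the path in which the bonds change lies behind, the electronic energy at B3LYP-D3(BJ)/def2-SVP in the gas phase has come to 29.4 kcal/mol below the complex of the two partners; C5-C9 measures 1.61 Å (bond order 0.93), N7-C3 measures 1.52 Å (1.03). At 97% of that stretch the path is not yet at its end: the energy there lies 10.6 kcal/mol above the minimum at the product end of the path. The step comes with a reaction energy of -40.0 kcal/mol in electronic energy between the minima at the two ends of the path at B3LYP-D3(BJ)/def2-SVP in the gas phase.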